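The first molecule, `N[CH:9]=[CH2:6]`, has a carbon-carbon double bond between C9 and C6. C9 bears an amino group and one hydrogen; C6 is a plain methylene end. The second molecule, `NO[CH:3]=O`, has a formyl carbon, C3, that carries a carbonyl oxygen, the hydrogen H3 and an oxygen which in turn is bonded to an amino group.

What has to change to reach `NO[C:3](=O)[CH2:6][CH2:9]N`? C3-H3 breaks. C6-C3 forms, which joins the carbonyl carbon to the methylene end. C9-H3 forms, and this places the hydrogen on the carbon next to the amino group. C6-C9 drops to a single bond. The whole reaction is `N[CH:9]=[CH2:6].NO[CH:3]=O>>NO[C:3](=O)[CH2:6][CH2:9]N`.

Which atoms take part at the saddle point? They are C3, H3, C9 and C6, and at the saddle point these reacting atoms make up a ring of four atoms.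

Where do the structures come from? The saddle point and the minima on both sides of it were optimised at B3LYP-D3(BJ)/def2-SVP in the gas phase, and each further level is a single point on those structures.

How high is the barrier, and how does its value differ among the four levels? A convention comes ahead of the energies: what follows is electronic energy at B3LYP-D3(BJ)/def2-SVP in the gas phase wherever nothing else is named, with each barrier counted from the separated molecules. At the geometry's own level the calculation finds a 43.9 kcal/mol barrier in electronic energy above the separated molecules at B3LYP-D3(BJ)/def2-SVP in the gas phase.

What do the single points give? With the dispersion term left out of the name, the result is a 48.6 kcal/mol barrier in electronic energy above the separated molecules at B3LYP/def2-SVP//B3LYP-D3(BJ)/def2-SVP in the gas phase. The next level in the series yields a 49.3 kcal/mol barrier in electronic energy above the separated molecules at M06-2X/def2-TZVP//B3LYP-D3(BJ)/def2-SVP in the gas phase. The remaining level puts the step at a 48.1 kcal/mol barrier in electronic energy above the separated molecules at ωB97M-V/def2-TZVP//B3LYP-D3(BJ)/def2-SVP in the gas phase.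

How does each single point stand against the geometry's own level? Taken in the same order of levels, in electronic energy in the gas phase, the change from B3LYP-D3(BJ)/def2-SVP to B3LYP/def2-SVP//B3LYP-D3(BJ)/def2-SVP raises the barrier, counted from the separated molecules, by 4.6 kcal/mol. For the second of them, in electronic energy in the gas phase, the change from B3LYP-D3(BJ)/def2-SVP to M06-2X/def2-TZVP//B3LYP-D3(BJ)/def2-SVP raises the barrier, counted from the separated molecules, by 5.4 kcal/mol. And for the third, in electronic energy in the gas phase, the change from B3LYP-D3(BJ)/def2-SVP to ωB97M-V/def2-TZVP//B3LYP-D3(BJ)/def2-SVP raises the barrier, counted from the separated molecules, by 4.2 kcal/mol.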